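The bonds to be made and broken, named by the labels of `CCC[C@@:3]1(C)[CH2:7][C:6](=O)[O:9]1>>CCC[C:3](C)=[CH2:7].O=[C:6]=[O:9]`, are C7-C6 and C3-O9 on the breaking side, and C7-C3 and O9-C6 on the side that gains double-bond character. The step drawn here, read from left to right, is a loss of carbon dioxide from a beta-lactone ([2+2] cycloreversion to an alkene). The reactant, `CCC[C@@:3]1(C)[CH2:7][C:6](=O)[O:9]1`, holds a four-membered ring of C3, C7, C6 and O9. C3 is a quaternary stereocentre: outside the ring it bears a methyl group and a propyl chain, and inside the ring it is bonded to C7 and O9. C7 is a methylene group between C3 and C6 and bears two hydrogens. C6 is the carbonyl carbon of the lactone: it carries an exocyclic oxygen through a double bond and is singly bonded to C7 and O9. O9 is the ring oxygen of the ester group, singly bonded to C6 and C3. The methyl and propyl groups both stand on C3, and the ring holds no other substituent apart from the carbonyl oxygen on C6. All four ring atoms are reacting atoms. Two bonds break, and they share no atom: C7-C6 joins the methylene group to the carbonyl carbon, and C3-O9 joins the quaternary carbon to the ring oxygen. The two remaining ring bonds stay in place, and each rises to a double bond. One molecule gives two, and neither product holds a ring. In `[CH2:7]=[C:3](C)CCC`, the new double bond is C7-C3, with the methyl and propyl groups on C3 and two hydrogens on C7. In `O=[C:6]=[O:9]`, the new double bond is O9-C6, and C6 bears two doubly bonded oxygens. In this class one molecule passes through the saddle point; level, geometries and harmonic frequencies: B3LYP-D3(BJ)/def2-SVP; an ideal gas, 298.15 K, 1 atm; barriers count from the reactant at its lowest located minimum. Added here are the changes in zero-point energy and thermal enthalpy and the entropy term, which is minus the temperature times the change in entropy. A correction of -3.5 kcal/mol leads from 33.5 kcal/mol in electronic energy to 30.0 kcal/mol in free energy. By itself the entropy term is -1.5 kcal/mol: on one molecule's way to the saddle point, translation and nearly all rotation stay as they were. Over 170 counted reactions of the class: a median of -2.9 kcal/mol, -3.4 kcal/mol to -2.3 kcal/mol for four in five; here it lies under that range. Taking 2.9 kcal/mol off the electronic barrier of each of these reactions gave the one in free energy to within 0.6 kcal/mol in at least four cases in five: the margin to keep. For this reaction the median correction gives 30.6 kcal/mol, the computed barrier 30.0 kcal/mol: a gap of 0.6 kcal/mol, inside the margin; the margin is the longer of that range's two sides from the median, so a reaction beyond the end nearer the median can still lie inside it.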